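Note to self: start at the reactant end of the path, where every bond is still as drawn and nothing has begun to move. The whole step: `COC[C:8]1=[C:6](Cl)[C:7](=[O:10])[C:2](=[O:3])[O:9]1>>COC[C:8]([C:6](Cl)=[C:7]=[O:10])=[O:9].[C-:2]#[O+:3]`. The step drawn here, read from left to right, is a loss of carbon monoxide from a furan-2,3-dione to an alpha-oxoketene.

The reactant is a single five-membered ring with no hydrogen on any of its five ring atoms. Going round it: O9, C2, C7, C6, C8, then back to O9. C2 carries O3 as a carbonyl, and with O9 beside it, C2 is the carbonyl carbon of a ring ester. C7 carries O10 as a ketone carbonyl and is bonded straight to C2, so the ring holds two adjacent carbonyl carbons. C6 and C8 share the ring's one carbon-carbon double bond. C6 bears the chlorine, and its other neighbour in the ring is C7. C8 bears the methoxymethyl group, joined through its methylene carbon, and C8 is also the ring carbon bonded to O9. The ether oxygen of that side chain stands one carbon away from C8.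

Now the bond changes, read off the two ends. Two bonds break, O9-C2 and C2-C7. Those are exactly the two ring bonds at C2, so C2 departs with O3 as carbon monoxide and the ring opens. No bond forms between atoms that were apart at the start; all the rest is a change of order between atoms already bonded. O9-C8 rises to a double bond, which makes C8 a ketone carbon. C6-C8 drops to a single bond. C7-C6 rises to a double bond, which gives the ketene unit, with O10 still on C7. C2-O3 rises to the triple bond of carbon monoxide.

Tracing the open product along its chain: the methoxymethyl group, then C8 with O9, then C6 with the chlorine, then C7 and O10. The chlorine stays on C6 and the methoxymethyl group stays on C8, and the bonds to both are untouched in this step. C6 thus ends up as the chlorine-bearing ketene carbon, bonded directly to the ketone carbon C8.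

At B3LYP-D3(BJ)/def2-SVP in the gas phase: electronic energies, counted from the minimum at the reactant end of the path; a bond's progress is the share made of its change in Wiberg bond order between the path's two ends. The barrier comes to 28.7 kcal/mol, the reaction energy to +20.6 kcal/mol. The saddle point in numbers: O9-C2 2.14 Å (bond order 0.20) and C2-C7 2.12 Å (bond order 0.32). At the saddle point the two breaking bonds have come 72% of their way on the mean; its class, 158 steps computed alike, has a median of 69%, with eight of ten from 65% to 74%: this step lies inside that span. Of these steps the half with a reaction energy of +18.8 kcal/mol or under has its saddle points at a median of 67%, the other half at 72%: in this class the bonds have come less far at the saddle points of the less uphill steps; this step is of the more uphill half. Three classes computed alike, in the order of their median reaction energies, each with that median and with the median of how far the bonds have come at its saddle points: 165 steps of the kind a Curtius rearrangement: -47.7 kcal/mol, 35%; 415 steps of the kind a 1,3-dipolar cycloaddition of a nitrone to an alkene: -20.9 kcal/mol, 39%; this step's own class, 158 steps: +18.8 kcal/mol, 69%. Of every 100 steps of this step's class 78 have the bond in O9-C2's place further along at the saddle point, 0 the one in C2-C7's place, and in 22 the two are level or no call can be made; in this step O9-C2 is the further along. A next step of this step's class has 5 points to allow for around the class's median: eight of ten or more of its steps keep within that; less far the less uphill that next step is. At the more reliable ωB97M-V/def2-TZVP the median reaction energy for the Curtius rearrangement would be about -56 kcal/mol in place of -47.7 kcal/mol.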